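`[F:1][C:9][F:8].COc1ccccc1C(C)(C)[C:5]#[CH:2]>>COc1ccccc1C(C)(C)[C:5]1=[CH:2][C@:9]1([F:1])[F:8]`

`[F:1][C:9][F:8].CC(C)(c1ccc(Cl)cc1)[C:5]#[CH:2]>>CC(C)(c1ccc(Cl)cc1)[C:5]1=[CH:2][C@:9]1([F:1])[F:8]`

The two reactions drawn here belong to one class: read from left to right, each is an addition of a singlet carbene to an alkyne (a cyclopropene forms).

Same in both members: the carbene partner and the alkyne end. The carbene is difluorocarbene, a lone carbon, C9, carrying F1 and F8 and nothing else. The alkyne is terminal: C2 bears the hydrogen, C5 is joined to it by the triple bond, and the other neighbour of C5 is a quaternary carbon with two methyl groups on it. Two bonds form in each reaction, C9-C2 and C9-C5, and as drawn none breaks. C2-C5 is drawn triple in the alkyne and double in the product.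

The one thing changed is the aryl group on the quaternary carbon. In the 2-methoxyphenyl member it's a benzene ring with a methoxy group on the ring carbon next to the point of attachment. In the 4-chlorophenyl member it's a benzene ring with a chlorine on the ring carbon opposite that point. Either way, the change stands on none of the atoms that gain a bond and on no neighbour of them: the quaternary carbon lies between C5 and the ring.

Each product is a cyclopropene, a three-membered ring with one double bond. In it, C9 holds both fluorines, C2 keeps its hydrogen, and C5 keeps the quaternary carbon with its aryl group.

The numbers compared are electronic energies in the gas phase; which barrier is the lower is said only for gaps over 1.0 kcal/mol; either member's barrier starts from the separated molecules; the energies at both levels rest on the geometries optimised at B3LYP-D3(BJ)/def2-SVP.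

At B3LYP/def2-SVP the calculation gives 9.6 kcal/mol for the 2-methoxyphenyl member and 10.1 kcal/mol for the 4-chlorophenyl member: the two lie 0.5 kcal/mol apart, too close to call.

At B3LYP-D3(BJ)/def2-SVP, the 2-methoxyphenyl member has a barrier of 4.0 kcal/mol and the 4-chlorophenyl member one of 5.7 kcal/mol; between the two lies a gap of 1.7 kcal/mol, the 2-methoxyphenyl member being the lower.

With the change of level the 2-methoxyphenyl member's barrier moves by -5.6 kcal/mol and the 4-chlorophenyl member's by -4.4 kcal/mol; the gap, the 4-chlorophenyl member's barrier less the 2-methoxyphenyl member's, goes from +0.5 kcal/mol to +1.7 kcal/mol: a move of 1.2 kcal/mol.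

Taking the counted pairs of the class together, 44 pairs of 32 reactions, a single barrier moves by a median of 4.4 kcal/mol, the gap of a pair by a median of 0.5 kcal/mol, signs left aside; eight of ten gaps stay within 0.8 kcal/mol; the order that is called at B3LYP/def2-SVP, in 12 pairs, stands at B3LYP-D3(BJ)/def2-SVP in 10, is turned round in none and is too close to call in 2; the count takes in this pair too.

With a further pair of the class in view, carry the gap over from B3LYP/def2-SVP to B3LYP-D3(BJ)/def2-SVP unchanged and allow 0.8 kcal/mol, which covers eight cases of ten; against a gap's 0.5 kcal/mol, a barrier's own median move is 4.4 kcal/mol: twice as much or more; what is counted is what the change of level does to a pair's gap, not the error of either level.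

This pair's own move of the gap, 1.2 kcal/mol, lies beyond the 0.8 kcal/mol that covers eight cases of ten; at B3LYP/def2-SVP the two are too close to call; at B3LYP-D3(BJ)/def2-SVP the 2-methoxyphenyl member has the lower barrier.

How often such an estimate holds was counted on some computed cases of the class; for further cases it may hold less often.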